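In `O=C1CC/[N+:9](=[CH:2]/C2CCC2)[N-:5]1.[CH2:4]=[O:8]>>O=C1CC[N:9]2[C@@H:2](C3CCC3)[CH2:4][O:8][N:5]12`, C2-C4 and N5-O8 form as new bonds, C2-N9 drops to a single bond and C4-O8 drops to a single bond. As drawn, from left to right, this step is a 1,3-dipolar cycloaddition of an azomethine imine to a carbonyl group. This way round is one of two ways in which these two partners could add; calculation alone does not settle which way such partners take in an experiment.

To place the atoms, partner A is `O=C1CC/[N+:9](=[CH:2]/C2CCC2)[N-:5]1`, which bears C2, N5 and N9, and partner B is `[CH2:4]=[O:8]`, which bears C4 and O8. The five-membered ring of partner A carries a carbonyl group. In that ring, N9 bears the formal positive charge and N5, bonded to the carbonyl carbon, the formal negative one. C2, joined to N9 by the double bond, carries one hydrogen and a cyclobutyl ring. In partner B, C4 carries only hydrogens and O8 is the carbonyl oxygen. The product holds two five-membered rings that share both nitrogen atoms.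

How long are the new bonds at the transition state, which of them has come further, and where between reactant and product does that point lie? The optimised structure has lengths of 1.74 Å for C2-C4 and 2.15 Å for N5-O8 at the transition state. The ring then closed has C2-C4 measuring 1.57 Å at the product end of the path and N5-O8 measuring 1.52 Å.

By bond order is meant the Wiberg bond order in the IAO basis, at B3LYP-D3(BJ)/def2-SVP. The calculation finds a bond order of 0.70 for C2-C4 at the transition state and a bond order of 0.31 for N5-O8. The drawn double bonds C2-N9 and C4-O8 show a bond order of 1.10 for C2-N9 and a bond order of 1.33 for C4-O8. At the transition state, N5-O8 is less advanced than C2-C4. By bond order, C2-C4 has covered 74% of the way to its product bond order at the transition state, and N5-O8 has covered 36% of the way to its product bond order. Along the path, this is a central transition state.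

Energies come next: unless something else is named, barriers are counted from the separated molecules and given in free energy (low modes after Grimme, 1 M), in the gas phase, at M06-2X/def2-TZVP//B3LYP-D3(BJ)/def2-SVP. Which pairing of an occupied with an empty frontier orbital lies closer? The gap from the HOMO of partner B to the LUMO of partner A at B3LYP-D3(BJ)/def2-SVP, 5.9 eV, is larger than the gap from the HOMO of partner A to the LUMO of partner B at B3LYP-D3(BJ)/def2-SVP, 4.6 eV.

What does it cost to bend each partner into shape? The electronic distortion energy of partner B at B3LYP-D3(BJ)/def2-SVP in the gas phase, 22.2 kcal/mol, is smaller than that of partner A, 29.5 kcal/mol. Their contact brings an electronic interaction energy of -37.4 kcal/mol between the two distorted partners at the transition state at B3LYP-D3(BJ)/def2-SVP in the gas phase.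

How high is the step, and where does it end? The calculation gives a barrier that comes to 33.5 kcal/mol above the separated molecules, in free energy (low modes after Grimme, 1 M) at M06-2X/def2-TZVP//B3LYP-D3(BJ)/def2-SVP in the gas phase. The step ends with a reaction energy that comes to 24.6 kcal/mol between the separate, relaxed molecules of the two sides, in free energy (low modes after Grimme, 1 M) at M06-2X/def2-TZVP//B3LYP-D3(BJ)/def2-SVP in the gas phase.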